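`COc1cccc([C:8]2=[CH:3][C@@H:1]3O[C@H:2]2[CH:5]=[CH:6]3)c1`

Which bonds are made and broken among C1, C2, C3, C5, C6 and C8 is read from the labelled reaction `COc1cccc([C:8]2=[CH:3][C@@H:1]3O[C@H:2]2[CH:5]=[CH:6]3)c1>>COc1cccc(-[c:8]2[cH:3][cH:1]o[cH:2]2)c1.[CH:6]#[CH:5]`. The step drawn here, read from left to right, is a retro-Diels-Alder loss of an alkyne from a 7-oxanorbornadiene to a furan. The reactant is a bicycle whose six-membered carbocycle runs through C1, C3, C8, C2, C5 and C6. One oxygen atom bridges C1 and C2, the two bridgehead carbons, and each of these bears one hydrogen. The bridge divides the skeleton into two five-membered rings that share the oxygen: one holds C1, C3, C8 and C2, the other C1, C6, C5 and C2. The carbocycle carries two carbon-carbon double bonds, one between C3 and C8 and one between C5 and C6. C3, C5 and C6 each bear one hydrogen. C8 bears the sole substituent on the skeleton, an aryl ring with a methoxy group meta to the link. Two bonds break, C1-C6 and C2-C5, and the drawn reaction marks no bond as forming. These two breaks release C5 and C6 as one two-carbon unit, each carbon with its hydrogen. C5-C6 rises to a triple bond in the alkyne `C#C`. In the remaining ring, C1-C3 rises to a double bond and C8-C2 rises to a double bond, whereas C3-C8 drops to a single bond. The new ring is the furan of `COc1cccc(-[c:8]2[cH:3][cH:1]o[cH:2]2)c1`, with its oxygen between C1 and C2 and the aryl ring on C8. The geometries come from B3LYP-D3(BJ)/def2-SVP; the barriers, electronic energies in the gas phase, count from the reactant at its lowest located minimum. This step's barrier reads 37.2 kcal/mol at B3LYP-D3(BJ)/def2-SVP and 41.9 kcal/mol at ωB97M-V/def2-TZVP, a move by +4.7 kcal/mol. In its class, 153 steps computed alike, the same change comes to +5.4 kcal/mol in the median and to between +3.9 kcal/mol and +7.1 kcal/mol in eight of ten: this step lies inside that span. In eight of ten or more of these steps the class's median, added to the barrier at B3LYP-D3(BJ)/def2-SVP, gave the barrier at ωB97M-V/def2-TZVP to within 1.7 kcal/mol: on a next step of the class computed alike allow for that much. On this step itself 37.2 kcal/mol with the median added gives 42.6 kcal/mol, 0.7 kcal/mol from the 41.9 kcal/mol at ωB97M-V/def2-TZVP: within that allowance.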